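`C=CC[N+:8](=[CH2:1])[O-:7].OC[C:5]#[CH:2]`

Two bonds have to be made, C1-C5 and O7-C2, and no bond has to be broken outright in the step `C=CC[N+:8](=[CH2:1])[O-:7].OC[C:5]#[CH:2]>>C=CC[N:8]1[CH2:1][C:5](CO)=[CH:2][O:7]1`. As drawn, from left to right, this step is a 1,3-dipolar cycloaddition of a nitrone to an alkyne. In the nitrone on the left, N8 carries a formal positive charge and O7 a formal negative charge. N8 is joined to O7 by a single bond and to the methylene carbon C1 by a double bond, and an allyl group is its third substituent. The partner is propargyl alcohol, with the triple bond C5-C2: C5 carries the hydroxymethyl group and C2 carries one hydrogen. The product on the right is a single neutral molecule with no formal charges, and it contains a ring of five atoms, running N8, C1, C5, C2, O7 and back to N8. The new bond C1-C5 joins the methylene end of the nitrone to the alkyne carbon that bears the hydroxymethyl group. The new bond O7-C2 joins the oxygen to the alkyne carbon that bears the hydrogen. C1-N8 drops to a single bond, and C5-C2 is a double bond in the ring. The allyl group stands on the ring nitrogen N8, and the hydroxymethyl group stands on the ring carbon C5, next to C1. Each reaction energy is taken between the separate, relaxed molecules of the two sides; the geometries come from B3LYP-D3(BJ)/def2-SVP and stay the same at both levels; the comparison is of electronic energies in the gas phase. The reaction energy of this step is -51.1 kcal/mol at M06-2X/def2-TZVP, -52.8 kcal/mol at ωB97M-V/def2-TZVP, a shift of -1.7 kcal/mol. In this class, with 416 steps counted, shifts run from -3.7 kcal/mol to -1.9 kcal/mol in eight cases of ten, with a median of -2.8 kcal/mol; this step is among those counted and lies over that span. As to a further step of the class, take 2.8 kcal/mol off its reaction energy at M06-2X/def2-TZVP to estimate the one at ωB97M-V/def2-TZVP, with a margin of 0.9 kcal/mol, as far as that span reaches from the median; what the margin covers is the shift's spread among the counted steps, not the error of either level. Worked on this step, -51.1 kcal/mol less 2.8 kcal/mol makes -53.9 kcal/mol, against -52.8 kcal/mol at ωB97M-V/def2-TZVP, a gap of 1.1 kcal/mol, outside the margin.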